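In `COC(=O)C[C@@:7]1(c2ccccc2)[CH2:3][C:9](=O)[O:4]1>>COC(=O)C[C:7](c1ccccc1)=[O:4].O=[C:9]=[CH2:3]` the bonds to be broken are C3-C7 and O4-C9, and the bonds to be made double are C3-C9 and C7-O4. The step drawn here, read from left to right, is a [2+2] cycloreversion of a beta-lactone to a ketene and a carbonyl compound. No pair of atoms that is unbonded in the reactant becomes joined: every change lies within one ring.

The reactant `COC(=O)C[C@@:7]1(c2ccccc2)[CH2:3][C:9](=O)[O:4]1` holds a four-membered lactone ring built from C7, C3, C9 and O4. C9 is the carbonyl carbon of the lactone: it carries the exocyclic oxygen and is bonded to the ring oxygen O4 and to the ring methylene C3. C3 bears two hydrogens and nothing else outside the ring. C7 is the quaternary ring carbon and, as drawn, a stereocentre. Inside the ring it is bonded to C3 and O4; outside the ring it bears a phenyl group and a methylene arm that ends in a methyl ester. As drawn, no bond of the phenyl group or of the ester arm changes.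

C3-C7 and O4-C9 are lost, and these two bonds share no atom, so the ring parts into two fragments, each holding one of the two other ring bonds. C7-O4 rises to a double bond: C7 is now the ketone carbon of `COC(=O)CC(=O)c1ccccc1`, with the phenyl group and the ester arm as its two other substituents, and it is no longer a stereocentre. C3-C9 rises to a double bond in the ketene `[CH2:3]=[C:9]=O`: C3 is a terminal methylene, and C9 bears double bonds to C3 and to its oxygen.

Counted from the reactant at its lowest located minimum: electronic energies, gas phase, geometries from B3LYP-D3(BJ)/def2-SVP throughout. Between B3LYP/def2-SVP and B3LYP-D3(BJ)/def2-SVP this step's barrier moves by 0.0 kcal/mol: from 49.1 kcal/mol to 49.1 kcal/mol. In its class, 161 steps computed alike, the same change comes to -0.6 kcal/mol in the median and to between -1.1 kcal/mol and 0.0 kcal/mol in eight of ten: this step lies at the upper edge of that span. What to allow for on a next step of this class computed alike: 0.6 kcal/mol around the barrier at B3LYP/def2-SVP with the class's median added, as in eight of ten or more of these steps. For this step the sum is 48.5 kcal/mol and the barrier at B3LYP-D3(BJ)/def2-SVP 49.1 kcal/mol: 0.6 kcal/mol apart, within the allowance.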